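Question: which bonds change between the labelled atoms of the reaction `Br[C:9]#[N+:6][O-:7].CO/[CH:3]=[CH:2]/C=O>>CO[C@H:3]1[O:7][N:6]=[C:9](Br)[C@@H:2]1C=O`, and what does each reacting atom bear in the product?

Answer: In `Br[C:9]#[N+:6][O-:7]` a bromine atom sits on C9, and C9 is joined by a triple bond to N6, which carries a formal positive charge. N6 is bonded to O7, which carries a formal negative charge. In `CO/[CH:3]=[CH:2]/C=O` C2 and C3 are the two carbons of a double bond, and each bears one hydrogen. A methoxy group sits on C3 and a formyl group on C2, drawn on opposite sides of the C2-C3 double bond.

The step drawn here, read from left to right, is a 1,3-dipolar cycloaddition of a nitrile oxide to an alkene.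

The chain C9, N6, O7 offers its two end atoms, and the double bond offers its two carbons. Two bonds form: C9-C2 joins the carbon bearing bromine to the carbon bearing the formyl group, and O7-C3 joins the oxygen to the carbon bearing the methoxy group. In the same step C9-N6 drops to a double bond and C2-C3 drops to a single bond. O7-N6 is drawn as a single bond on both sides of the arrow. The bromine, the methoxy group and the formyl group stay on the atoms that bear them in the reactants. At the saddle point the reacting atoms form a ring of five atoms.

The product `CO[C@H:3]1[O:7][N:6]=[C:9](Br)[C@@H:2]1C=O` holds a new five-membered ring in which oxygen and nitrogen are neighbours, and it carries no formal charges. In that ring C3 bears two oxygens, C9 bears bromine beside its double bond to nitrogen, and C2 bears the formyl group; C2 and C3 are drawn as stereocentres.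

Both barriers count from the separated molecules, at B3LYP-D3(BJ)/def2-SVP, with geometries and harmonic frequencies of that level, as ideal gases at 298.15 K and 1 atm each; in this class two molecules meet at the saddle point. From electronic to Gibbs free energy a barrier adds three changes: zero-point energy, thermal enthalpy, and entropy times minus the temperature. In electronic energy 5.7 kcal/mol, in free energy 17.5 kcal/mol: this reaction's correction comes to +11.8 kcal/mol. The entropy term alone comes to +12.2 kcal/mol: at the saddle point two molecules move as one unit, and free motion has turned into vibration. 1,460 reactions counted for the class: a median correction of +13.2 kcal/mol, four in five between +11.6 kcal/mol and +14.5 kcal/mol; here it lies inside that range. What to try on a further reaction of the class: add 13.2 kcal/mol, allow a margin of 1.6 kcal/mol; at least four cases in five stayed inside that. Here: 5.7 kcal/mol plus 13.2 kcal/mol makes 18.9 kcal/mol, against 17.5 kcal/mol computed: 1.4 kcal/mol apart, inside the margin.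

How often such an estimate holds was counted on some computed cases of the class; for further cases it may hold less often.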